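Let us put the step on the board: `C1CC1[B:7](C1CC1)[CH2:1][C:5]#[N:4]>>C1CC1[B:7](C1CC1)[N:4]=[C:5]=[CH2:1]`. B7 carries two cyclopropyl groups and a cyanomethyl arm, and that arm runs from C1 through C5 to N4. As drawn, the B7-N4 bond forms, the B7-C1 bond breaks, C1-C5 rises to a double bond, and C5-N4 drops to a double bond. Our second molecule is `[N:4]#[C:5][CH2:1][B:7](c1cccc(C#N)c1)c1cccc(C#N)c1`. It has the same arm on B7, and its two cyclopropyl groups are replaced by two 3-cyanophenyl groups. The change sits on B7 itself, an atom that gains one bond and loses another in this step.

What can we say from the drawing alone? We have a blind forecast for this pair, made from the structures. The forecaster pictured the nitrogen lone pair donating into the empty orbital on boron. It reasoned that a more electrophilic boron should give a lower barrier. The forecaster expected the 3-cyanophenyl groups to make boron a stronger acceptor through the ring. The cyclopropyl groups should push density into the vacant orbital, and that should leave the nitrogen lone pair with less to gain. The forecaster concluded that the 3-cyanophenyl member would have the lower barrier, and it also guessed a size for the gap.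

Now the energies: read every energy as electronic energy at ωB97M-V/def2-TZVP on geometries from B3LYP-D3(BJ)/def2-SVP in the gas phase unless the sentence names something else, and every barrier as measured from the reactant at its lowest located minimum. The blind forecast that the 3-cyanophenyl member would have the lower barrier holds: the barrier in electronic energy above the reactant at its lowest located minimum at ωB97M-V/def2-TZVP//B3LYP-D3(BJ)/def2-SVP in the gas phase for the cyclopropyl member, 31.0 kcal/mol, is higher than that for the 3-cyanophenyl member, 25.2 kcal/mol. On the gap itself, the blind forecast of 4.0 kcal/mol for the gap by which the 3-cyanophenyl member would lie below the other, both barriers taken in electronic energy above the reactant at its lowest located minimum at ωB97M-V/def2-TZVP//B3LYP-D3(BJ)/def2-SVP in the gas phase, came out 1.8 kcal/mol too small, which counts as a hit. Across the pair, the barrier in electronic energy above the reactant at its lowest located minimum at ωB97M-V/def2-TZVP//B3LYP-D3(BJ)/def2-SVP in the gas phase of the 3-cyanophenyl member lies 5.8 kcal/mol below that of the cyclopropyl member.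

Let us now look at the two transition states. For the reading of them, charges are IAO charges and bond orders are Wiberg bond orders in the IAO basis, at B3LYP-D3(BJ)/def2-SVP. The groups were changed on B7, and the bonds to ask about are B7-N4 and B7-C1. For these two bonds, the two members are about the same in the mean share of their change in bond order that the two forming and breaking bonds have made, the charge on N4 and the synchronicity, all at the transition state. Along the path, the transition state is central in both members.

What differs sits on boron itself: the charge on B7 at the transition state of the 3-cyanophenyl member, 0.28 e, is more negative than that at the transition state of the cyclopropyl member, 0.31 e. At the carbon end, the calculation shows C1 with a charge of -0.37 e at the transition state of the cyclopropyl member beside C1 with a charge of -0.35 e at the transition state of the 3-cyanophenyl member.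

Where does the step end? The reaction energy in electronic energy between the reactant and the product, each at its lowest located minimum at ωB97M-V/def2-TZVP//B3LYP-D3(BJ)/def2-SVP in the gas phase for the cyclopropyl member, 2.2 kcal/mol, is higher than that for the 3-cyanophenyl member, -1.9 kcal/mol.

We close with the functional behind the geometries, where the barrier in electronic energy above the reactant at its lowest located minimum at B3LYP-D3(BJ)/def2-SVP in the gas phase for the 3-cyanophenyl member, 26.3 kcal/mol, is lower than that for the cyclopropyl member, 31.2 kcal/mol.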